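The question set: follow the reaction below along its path from the two reactants to the ring, and state where its transition state lies and how high its barrier stands.

In the reaction as drawn, `[CH2:3]=[O+:7][O-:6].CC(=O)O[CH:2]=[C:8](C)C>>CC(=O)O[C@@H:2]1[CH2:3][O:7][O:6][C:8]1(C)C`, C2 carries the acetoxy group and one hydrogen, and its neighbour C8 carries two methyl groups. The acetoxy group joins C2 through its ester oxygen, and its carbonyl stays as drawn on both sides of the arrow. The other reactant is a chain of three heavy atoms: C3 is a methylene end, doubly bonded to the central O7, which bears a formal positive charge, and O7 is singly bonded to the terminal O6, which bears a formal negative charge. Both reactants are neutral overall, and the formal charges on O7 and O6 are gone on the right of the arrow.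

As drawn, from left to right, this step is a 1,3-dipolar cycloaddition of a carbonyl oxide to an alkene.

Reading the two sides against each other, C3-C2 forms and O6-C8 forms. C3-O7 drops to a single bond, and C2-C8 drops to a single bond. The two methyl groups stay on C8, which is now bonded to O6, and the acetoxy group stays on C2, which is now bonded to C3. The drawn product holds a five-membered ring with two oxygen atoms side by side.

Two conventions are needed for the path. What follows is electronic energy at B3LYP-D3(BJ)/def2-SVP in the gas phase wherever nothing else is named, with each barrier counted from the complex of the two partners. By bond order is meant the Wiberg bond order in the IAO basis. Along the path the bonds change in one stage.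

Take the pairs C3 with C2 and O6 with C8: at 1% of the stretch of the path in which the bonds change the electronic energy at B3LYP-D3(BJ)/def2-SVP in the gas phase is 1.1 kcal/mol above the complex of the two partners, with C3-C2 at 2.71 Å (bond order 0.08), O6-C8 at 2.73 Å (0.05).

Where does the transition state lie? The transition state lies at 29% of the stretch of the path in which the bonds change. Judged by how far the bond changes have come at the transition state, 19% on average (under 40% early, over 60% late), the transition state is early; the per cent of the stretch says where it lies on the way, which is another measure.

How high is the barrier? The calculation gives a 2.5 kcal/mol barrier in electronic energy above the complex of the two partners at B3LYP-D3(BJ)/def2-SVP in the gas phase. Beside it stands a 3.8 kcal/mol barrier in electronic energy above the complex of the two partners at ωB97M-V/def2-TZVP//B3LYP-D3(BJ)/def2-SVP in the gas phase.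

The acetoxy group on C2 is the reference group for the shape of the transition state, which is exo.

Turn again to C3 with C2 and O6 with C8: at 75% of the stretch of the path in which the bonds change the electronic energy at B3LYP-D3(BJ)/def2-SVP in the gas phase is 24.0 kcal/mol below the complex of the two partners, with C3-C2 at 1.76 Å (bond order 0.84), O6-C8 at 1.94 Å (0.65).

The point at 75% of that stretch is not the path's end: its energy stands 34.0 kcal/mol above the minimum at the product end of the path. For the whole step the computed result is a reaction energy of -58.0 kcal/mol in electronic energy between the minima at the two ends of the path at B3LYP-D3(BJ)/def2-SVP in the gas phase.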